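Let us put both molecules on the board and read what sits where. In `[O-:8][N+:1]#[C:5]Cl` we have a chain of three atoms, C5, N1 and O8, with a chlorine on C5. N1 bears the formal positive charge and O8 the formal negative one, and C5 is triply bonded to N1. In `[CH2:9]=[CH:6]COC` the double bond joins C6 and C9. C6 carries one hydrogen and a methoxymethyl group, and C9 is a bare methylene end. One molecule offers a carbon end and an oxygen end, and the other offers a substituted end and an unsubstituted end. Two ends meet two ends, so the pairing can go two ways.

On the substituted carbon at carbon path, C5-C6 forms and O8-C9 forms. Written out, that is `Cl[C:5]#[N+:1][O-:8].COC[CH:6]=[CH2:9]>>COC[C@H:6]1[C:5](Cl)=[N:1][O:8][CH2:9]1`, and it ends in the ring `COC[C@@H:6]1[CH2:9][O:8][N:1]=[C:5]1Cl`. On the substituted carbon at oxygen path, C5-C9 forms and O8-C6 forms. That one is `Cl[C:5]#[N+:1][O-:8].COC[CH:6]=[CH2:9]>>COC[C@H:6]1[O:8][N:1]=[C:5](Cl)[CH2:9]1`, ending in the ring `COC[C@@H:6]1[CH2:9][C:5](Cl)=[N:1][O:8]1`. Each ring has five atoms: C5, N1 and O8 from one molecule, C6 and C9 from the other. On both paths C5-N1 drops to a double bond and C6-C9 drops to a single bond.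

Which pairing should come with the lower barrier? The forecaster reasoned that C5 would be the electrophilic end, with its chlorine making it more so. It reasoned that the accepting orbital would have its larger coefficient on C5, and that the donating orbital of the alkene would have its larger one on C9. The forecaster reasoned that the methoxymethyl group would cost more beside the forming carbon-carbon bond, which should be the tighter of the two. The forecaster expected that the substituted carbon at oxygen path would have the lower barrier.

Barriers are counted from the separated molecules; unless something else is named they are given in electronic energy, in the gas phase, at ωB97M-V/def2-TZVP//B3LYP-D3(BJ)/def2-SVP. The blind forecast that the substituted carbon at oxygen path would have the lower barrier does not hold: the barrier in electronic energy above the separated molecules at ωB97M-V/def2-TZVP//B3LYP-D3(BJ)/def2-SVP in the gas phase on the substituted carbon at oxygen path, 9.0 kcal/mol, and that on the substituted carbon at carbon path, 9.4 kcal/mol, are about the same. Set side by side, the barrier in electronic energy above the separated molecules at ωB97M-V/def2-TZVP//B3LYP-D3(BJ)/def2-SVP in the gas phase of the substituted carbon at carbon path and that of the substituted carbon at oxygen path lie 0.4 kcal/mol apart, which counts as about the same. The substituted carbon at oxygen path and the substituted carbon at carbon path lie too close to name a winner.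

With the barriers on the board, we turn to the two saddle points and ask what sets them apart. Bond orders are Wiberg bond orders in the IAO basis and charges are IAO charges, at B3LYP-D3(BJ)/def2-SVP. How far along is each saddle point on its way from the separated molecules to the ring? The transition state is early in both paths. The two paths are about the same in the mean share of their change in bond order that the two forming bonds have made and the charge on C5, all at the transition state. That leaves the balance between the two new bonds on each path. The synchronicity at the transition state of the substituted carbon at carbon path, 0.94, is larger than that at the transition state of the substituted carbon at oxygen path, 0.84.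

Next come the charges on O8 and on the two alkene carbons. For the path that joins C5 to C6, the calculation has O8 with a charge of -0.30 e at the transition state of the substituted carbon at carbon path, C6 with a charge of -0.14 e and C9 with a charge of -0.25 e. For the path that joins C5 to C9, the optimised structure has O8 with a charge of -0.32 e at the transition state of the substituted carbon at oxygen path, C6 with a charge of -0.12 e and C9 with a charge of -0.30 e.

Beyond the saddle points stand the two rings themselves. The reaction energy in electronic energy between the separate, relaxed molecules of the two sides at ωB97M-V/def2-TZVP//B3LYP-D3(BJ)/def2-SVP in the gas phase on the substituted carbon at oxygen path, -63.7 kcal/mol, is lower than that on the substituted carbon at carbon path, -61.3 kcal/mol. One pair of barriers remains for the board. The barrier in electronic energy above the separated molecules at B3LYP-D3(BJ)/def2-SVP in the gas phase on the substituted carbon at oxygen path, 3.8 kcal/mol, and that on the substituted carbon at carbon path, 4.5 kcal/mol, are about the same.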